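A: On seeing `C[C:1](=[CH2:6])[O:5][CH2:3]/[CH:2]=[CH:8]/c1ccccc1`, the forecaster thought of an allyl vinyl ether that would rearrange through a single cyclic saddle point. The product is `C[C:1]([CH2:6][C@@H:8](c1ccccc1)[CH:2]=[CH2:3])=[O:5]`.

B: Let me read the drawing. C6-C8 forms and O5-C3 breaks. C1-O5 rises to a double bond, and so does C3-C2. C6-C1 drops to a single bond, and so does C2-C8. The reacting atoms make a ring of six, taken here in the boat shape. What did the forecaster make of the substituents?

A: The forecaster reasoned that the methyl group on C1 would ease the parting of O5 from C3. It reasoned that the phenyl group on C8 would count for more, since it should steady radical or cationic character at that carbon.

B: And what would that do to the geometry?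

A: The forecaster pictured a saddle point in which the carbon-oxygen bond would be stretched while the new carbon-carbon bond would still be long. It thought the benzylic carbon would make the forming bond weaker at any given distance, so the separation should be pushed further out.

B: How did it come to a height?

A: The forecaster argued that in the boat the two allyl fragments would eclipse each other. It expected the phenyl ring to feel added repulsion from the enol fragment, so the boat should lie above its estimate for the chair.

B: And the position along the path?

A: The forecaster judged that the new bond would hardly exist and that the old one would be only partly gone. With a product it assumed to be much more stable, it concluded that the saddle point should come early.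

B: Then the geometry. Where does the carbon-carbon contact stand?

A: The optimised saddle point has C6-C8 at 2.45 Å at the transition state, against C6-C8 at 1.56 Å at the product end of the path. The blind forecast of 2.40 Å for C6-C8 at the transition state was 0.05 Å too short, which counts as a hit.

B: And the ether bond?

A: It starts with O5-C3 at 1.42 Å at the reactant end of the path, and the calculation finds O5-C3 at 2.02 Å at the transition state. On that distance, the forecast of 1.98 Å for O5-C3 was 0.04 Å too short, which counts as a hit.

B: Lengths alone say nothing of how much bonding is left. What are the conventions?

A: For this, the bond orders are of Wiberg's kind, in the IAO basis and the charges are IAO charges, at B3LYP-D3(BJ)/def2-SVP. The two bonds of interest show a C6-C8 bond order of 0.27 at the transition state and an O5-C3 bond order of 0.36.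

B: The four bonds around the ring?

A: On the enol ether side there are a C1-O5 bond order of 1.40 and a C6-C1 bond order of 1.48. On the allyl side there are a C3-C2 bond order of 1.46 and a C2-C8 bond order of 1.44.

B: How much of each change is done?

A: C6-C8 stands at 28% of its change in bond order, and O5-C3 stands at 63% of its change in bond order. The pair comes with a synchronicity of 0.62 at the transition state.

B: And the average of the two?

A: The two forming and breaking bonds have made 45% of their change in bond order on average at the transition state. As for the place of the saddle point, the blind forecast that the transition state would be early does not hold: the transition state is central.

B: Does oxygen take up charge on the way?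

A: The analysis has O5 with a charge of -0.34 e at the reactant end of the path and O5 with a charge of -0.45 e at the transition state.

B: Now the energies. Counted how?

A: One convention throughout: unless something else is named, an energy here is a free energy (harmonic, 1 M) at ωB97M-V/def2-TZVP on geometries from B3LYP-D3(BJ)/def2-SVP in the gas phase, and a barrier is counted from the reactant at its lowest located minimum. Across the whole step the computed result is a -17.3 kcal/mol reaction energy in free energy (harmonic, 1 M) between the separate, relaxed molecules of the two sides at ωB97M-V/def2-TZVP//B3LYP-D3(BJ)/def2-SVP in the gas phase.

B: And the height of the boat?

A: The climb comes out as a barrier in free energy (harmonic, 1 M) above the reactant at its lowest located minimum at ωB97M-V/def2-TZVP//B3LYP-D3(BJ)/def2-SVP in the gas phase that comes to 34.8 kcal/mol. The blind forecast of 31.5 kcal/mol for the barrier in free energy (harmonic, 1 M) above the reactant at its lowest located minimum at ωB97M-V/def2-TZVP//B3LYP-D3(BJ)/def2-SVP in the gas phase was 3.3 kcal/mol too low.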